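`CC(=O)[N-:7][N+:2](C)=[CH2:3].COC(OC)[C:8]#[CH:9]>>COC(OC)[C:8]1=[CH:9][N:7](C(C)=O)[N:2](C)[CH2:3]1`

`CC(=O)[N-:7][N+:2](C)=[CH2:3].N#CC[C:8]#[CH:9]>>CC(=O)[N:7]1[N:2](C)[CH2:3][C:8](CC#N)=[CH:9]1`

Read from left to right, both reactions drawn here are of one class: each is a 1,3-dipolar cycloaddition of an azomethine imine to an alkyne.

A single group separates the two drawings: the substituent on C8 of the alkyne is a dimethoxymethyl group in the dimethoxymethyl member and a cyanomethyl group in the cyanomethyl member. In the dimethoxymethyl member, C8 is bonded to a carbon that bears two methoxy groups and a hydrogen. In the cyanomethyl member, C8 is bonded to a methylene carbon that bears a cyano group. C8 is itself a reacting atom, one that gains a bond, and the changed group therefore stands directly on it. The other alkyne carbon, C9, bears a hydrogen in both members. The azomethine imine is the same molecule in both: N2 bears the formal positive charge, a methyl group and a double bond to the methylene carbon C3, and N7 bears the formal negative charge and an acetyl group. Two bonds form, C3-C8 and N7-C9, and none is drawn as breaking. C3-N2 drops to a single bond, and C8-C9 drops to a double bond. Each product is a five-membered ring of N7, N2, C3, C8 and C9, with the acetyl group on N7, the methyl group on N2 and the varied group on C8.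

Each structure is optimised at B3LYP-D3(BJ)/def2-SVP, and the harmonic frequencies are computed on it at the same level; gaps of 1.0 kcal/mol or less are left uncalled; the level and the medium stay the same throughout: B3LYP-D3(BJ)/def2-SVP, in the gas phase; both members' barriers are counted from the separated molecules; a free energy here means 298.15 K and an ideal gas at 1 atm for every molecule; from two separated molecules a barrier in free energy also counts the free motion that is lost when the two move as one at the saddle point, which the electronic energy leaves out.

The dimethoxymethyl member comes to a barrier of 4.5 kcal/mol in electronic energy, the cyanomethyl member to one of 6.1 kcal/mol; the gap is 1.6 kcal/mol, and the lower barrier is the dimethoxymethyl member's.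

The barriers in free energy are 18.1 kcal/mol for the dimethoxymethyl member and 19.8 kcal/mol for the cyanomethyl member; between the two lies a gap of 1.7 kcal/mol, the dimethoxymethyl member being the lower.

The barriers move by +13.6 kcal/mol for the dimethoxymethyl member and by +13.7 kcal/mol for the cyanomethyl member between electronic energy and free energy: the gap (the cyanomethyl member's barrier less the dimethoxymethyl member's) goes from +1.6 kcal/mol to +1.7 kcal/mol and so moves by 0.1 kcal/mol.

Over 150 counted pairs, made of 171 reactions of this class, the sizes of the moves have these medians: 13.8 kcal/mol for a barrier, 0.6 kcal/mol for a gap; for eight of ten gaps the move is 1.0 kcal/mol or less; the order that is called in electronic energy, in 104 pairs, stands in free energy in 91, is turned round in none and is too close to call in 13; the class's count takes in this pair too.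

With a further pair of the class in view, take the gap in electronic energy as the estimate of the gap in free energy, usually to within 1.0 kcal/mol; the barriers themselves move at least twice as far: 13.8 kcal/mol in the median against 0.6 kcal/mol; how true the harmonic treatment is lies outside these numbers.

Here the gap moves by 0.1 kcal/mol, which is within the allowance of 1.0 kcal/mol; and the order stands: the lower barrier is the dimethoxymethyl member's in electronic energy and in free energy.

How often such an estimate holds was counted on some computed cases of the class; for further cases it may hold less often.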